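The forecaster could see two drawn molecules, the product, and the list of bonds that change. It could see neither an energy nor a distance, and no optimised geometry. Partner A is `[C-:5]#[O+:2]`, which bears O2 and C5, and partner B is `CN[C:3](=O)[NH:1]N`, which bears N1 and C3. In the product `CN[C:3](=O)[C:5](=[O:2])[NH:1]N` the carbon C5 sits between C3 and N1. Read off the drawings, C3-C5 forms, N1-C5 forms, and N1-C3 breaks. O2 stays on C5 throughout.

The forecaster pictured all three changes happening at once around a triangle of C3, N1 and C5. It reasoned that the lone pair on C5 would have to push into the bond to be cut while the lone pair on N1 fed back into C5. The forecaster argued that the stabilisation of the amide-type linkage would be given up on the way to the top. It also thought that the multiple bond of partner A would have to start relaxing. An insertion of this kind with no catalyst was expected to be very costly, and the polarity of the bond under attack was expected to help only somewhat. For the distances, the forecaster reasoned that the nitrogen lone pair should be the better nucleophile toward C5, so the bond to nitrogen was expected to be closer to finished. The carbon-carbon contact was expected to remain clearly stretched at that point. With both new bonds partly made and the old one partly gone, the forecaster judged that the transition state would lie midway along the path.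

Now to the optimised saddle point, starting with the carbon-carbon contact. It has C3-C5 measuring 1.65 Å at the transition state, against C3-C5 measuring 1.55 Å at the product end of the path. On this distance, the blind forecast of 1.95 Å for C3-C5 at the transition state is 0.30 Å longer than the calculated value. The bond from nitrogen to the incoming carbon comes next, and the geometry shows N1-C5 measuring 1.72 Å, with N1-C5 measuring 1.35 Å at the product end of the path. The blind forecast of 1.75 Å for N1-C5 at the transition state is 0.03 Å longer than the calculated value and counts as a hit. The third side of the triangle is found with N1-C3 measuring 1.39 Å at the reactant end of the path and N1-C3 measuring 1.67 Å at the transition state.

Lengths are one way of asking how far each bond has come, and bond orders are another. A word on definitions: by bond order is meant the Wiberg bond order in the IAO basis, by charge the IAO charge, at B3LYP-D3(BJ)/def2-SVP. In the calculation C3-C5 has made 75% of its change in bond order at the transition state, while N1-C5 has made 49% of its change in bond order. The forecaster's guess that the bond to nitrogen would be closer to finished therefore does not hold. For the breaking bond, N1-C3 has made 47% of its change in bond order. The carbonyl of partner A is described by a bond order of 2.06 for C5-O2. Over the whole triangle, on average the three forming and breaking bonds stand at 57% of their change in bond order. As to where the saddle point lies, the blind forecast that the transition state would be central holds: the transition state is central.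

What does it cost to get there? The convention comes before any energy: barriers are counted from the complex of the two partners; unless something else is named they are given in electronic energy, in the gas phase, at ωB97M-V/def2-TZVP//B3LYP-D3(BJ)/def2-SVP. A useful split looks at each partner on its own, and here the electronic distortion energy of partner A at B3LYP-D3(BJ)/def2-SVP in the gas phase, 2.2 kcal/mol, is smaller than that of partner B, 36.6 kcal/mol. The contact between the two bent fragments enters as an electronic interaction energy of 18.5 kcal/mol between the two distorted partners at the transition state at B3LYP-D3(BJ)/def2-SVP in the gas phase. The whole step ends with a reaction energy of -7.1 kcal/mol in electronic energy between the minima at the two ends of the path at ωB97M-V/def2-TZVP//B3LYP-D3(BJ)/def2-SVP in the gas phase. For the height itself, the computed path has a barrier of 67.9 kcal/mol in electronic energy above the complex of the two partners at ωB97M-V/def2-TZVP//B3LYP-D3(BJ)/def2-SVP in the gas phase. Set against that figure, the blind forecast of 50.0 kcal/mol for the barrier in electronic energy above the complex of the two partners at ωB97M-V/def2-TZVP//B3LYP-D3(BJ)/def2-SVP in the gas phase lies 17.9 kcal/mol under the calculated value.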